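In the tetrazole `C[n:1]1[n:4][n:8][c:6](-c2ccc(-c3cccc(C#N)c3)o2)[n:5]1`, N1 carries a methyl group and C6 carries a furan ring, attached through a carbon next to the furan oxygen. The other carbon next to that oxygen bears a phenyl ring, and a cyano group stands on this phenyl ring, meta to the furan. The step as drawn is `C[n:1]1[n:4][n:8][c:6](-c2ccc(-c3cccc(C#N)c3)o2)[n:5]1>>C[N-:1][N+:5]#[C:6]c1ccc(-c2cccc(C#N)c2)o1.[N:4]#[N:8]`. As drawn, from left to right, this step is a loss of dinitrogen from a 2-substituted tetrazole to a nitrile imine. The tetrazole ring has five members: four nitrogens, N1, N4, N8 and N5, and one carbon, C6. In the ring, N1 is bonded to N4, N4 to N8, N8 to C6, C6 to N5, and N5 to N1. Two ring bonds break: C6-N8 and N1-N4. The product side holds two molecules. One is dinitrogen, `[N:4]#[N:8]`, built from N4 and N8 alone, with N4-N8 drawn as a triple bond. The other is the nitrile imine `C[N-:1][N+:5]#[C:6]c1ccc(-c2cccc(C#N)c2)o1`, in which N1, N5 and C6 form an open chain. In this chain C6-N5 is drawn as a triple bond and N5 carries a formal positive charge. N1, joined to N5 by a single bond, carries a formal negative charge. The two formal charges cancel, and the tetrazole is drawn with none. No two atoms that are unbonded in the tetrazole are bonded to each other on the product side.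

The two levels differ in how the energy is computed, not in the structures: the geometries are those of B3LYP-D3(BJ)/def2-SVP; the comparison is of electronic energies in the gas phase; each reaction energy is taken between the separate, relaxed molecules of the two sides. For this step the calculation gives a reaction energy of 24.5 kcal/mol at B3LYP-D3(BJ)/def2-SVP and of 17.3 kcal/mol at B3LYP-D3(BJ)/def2-TZVP: the reaction energy shifts by -7.2 kcal/mol. In this class, with 274 steps counted, the median shift is -7.1 kcal/mol, with eight of ten between -7.6 kcal/mol and -6.4 kcal/mol; this step, one of those counted, lies inside that span. For a further step in this class, take 7.1 kcal/mol off the value at B3LYP-D3(BJ)/def2-SVP, and the result estimates that step's reaction energy at B3LYP-D3(BJ)/def2-TZVP, give or take 0.7 kcal/mol, as far as that span reaches from the median; it is the shift's spread that the margin measures: how near either level comes to the true value is another matter. For this step the rule yields 24.5 kcal/mol less 7.1 kcal/mol, that is 17.4 kcal/mol; the calculation at B3LYP-D3(BJ)/def2-TZVP has 17.3 kcal/mol; the difference, 0.1 kcal/mol, is inside the margin.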